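Exam question: for the step `C[Si](C)(C)[C:4]#[N+:1][O-:8].Cl[CH:2]=[CH2:9]>>C[Si](C)(C)[C:4]1=[N:1][O:8][C@@H:2](Cl)[CH2:9]1`, what barrier does each level of theory give on a common set of optimised structures, and by how much do the levels differ?

Two bonds have to be made, C4-C9 and O8-C2, and the drawing has no bond that breaks. C9-C2 drops to a single bond. C4-N1 is drawn triple on the left and double on the right. On the left N1 carries a positive formal charge and O8 a negative one; on the right both charges are gone. C4 keeps its trimethylsilyl group, C2 keeps its chlorine, and C9 is the methylene end of the alkene. The new bonds therefore join C4 to that methylene end and O8 to the carbon that bears chlorine.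

The step drawn here, read from left to right, is a 1,3-dipolar cycloaddition of a nitrile oxide to an alkene.

At the saddle point the reacting atoms C4, N1, O8, C2 and C9 form a ring of five atoms. That saddle point and the minima on both sides were optimised at B3LYP-D3(BJ)/def2-SVP in gas phase, and each further level is a single point on those structures. What barrier does the geometry's own level give? What do the two further levels give? What reaction energy belongs to each? By how much does each further barrier differ from the first?

Unless something else is named, barriers are counted from the separated molecules and given in electronic energy, in the gas phase, at B3LYP-D3(BJ)/def2-SVP. For the structures as optimised, the step has a 15.2 kcal/mol barrier in electronic energy above the separated molecules at B3LYP-D3(BJ)/def2-SVP in the gas phase. The first single point on the saddle point and the minima gives a 20.5 kcal/mol barrier in electronic energy above the separated molecules at B3LYP/6-31G(d)//B3LYP-D3(BJ)/def2-SVP in the gas phase. The second gives an 18.7 kcal/mol barrier in electronic energy above the separated molecules at M06-2X/6-31G(d)//B3LYP-D3(BJ)/def2-SVP in the gas phase.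

Now the two sides of the step, with the saddle point left aside. Between reactants and product, the optimised structures have a reaction energy of -32.2 kcal/mol in electronic energy between the separate, relaxed molecules of the two sides at B3LYP-D3(BJ)/def2-SVP in the gas phase. The first single point gives a reaction energy of -30.0 kcal/mol in electronic energy between the separate, relaxed molecules of the two sides at B3LYP/6-31G(d)//B3LYP-D3(BJ)/def2-SVP in the gas phase. The second gives a reaction energy of -41.4 kcal/mol in electronic energy between the separate, relaxed molecules of the two sides at M06-2X/6-31G(d)//B3LYP-D3(BJ)/def2-SVP in the gas phase.

The differences in the barrier come in the same order of levels. For the first single point, from B3LYP-D3(BJ)/def2-SVP to B3LYP/6-31G(d)//B3LYP-D3(BJ)/def2-SVP the barrier, counted from the separated molecules, rises by 5.3 kcal/mol; both barriers are in electronic energy in the gas phase. For the second, from B3LYP-D3(BJ)/def2-SVP to M06-2X/6-31G(d)//B3LYP-D3(BJ)/def2-SVP the barrier, counted from the separated molecules, rises by 3.5 kcal/mol; both barriers are in electronic energy in the gas phase.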